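What happens in this step, and how high is its barrier: `C/[C:1](=[N:6]\C(F)(F)F)[O:8][c:7]1ccccc1>>C[C:1]([N:6](C(F)(F)F)[c:7]1ccccc1)=[O:8]`?

Start from the left-hand structure and take the groups one at a time. C1 carries a methyl group, a double bond to N6 and a single bond to O8. N6 has one further neighbour, the carbon of a trifluoromethyl group. O8 links C1 to C7, and C7 is a carbon of a phenyl ring, so the ring hangs on oxygen here and nitrogen has no ring attached.

Now read the right-hand structure the same way. The methyl group stands on C1 on this side too, and the trifluoromethyl group stands on N6. The phenyl ring has a new anchor: C7 is bonded to N6, which gives N6 three neighbours. O8 is bonded to C1 alone, by a double bond. Each side is drawn as a neutral molecule with no formal charges.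

Set the two drawings side by side and the changes can be named. C7-N6 forms. C7-O8 breaks. O8-C1 rises to a double bond. C1-N6 drops to a single bond. That makes one bond formed, one broken and two changed in order, and all four touch these atoms alone: C1, N6, O8 and C7. The methyl group, the trifluoromethyl group and the five other ring carbons keep their bonds as drawn, and no hydrogen changes place. The atom that changes partners is C7: O8 on the left, N6 on the right. At C1 the double bond stands to N6 on the left and to O8 on the right.

Each number in a solvent rests on single points at the gas-phase geometries, in electronic energy at B3LYP-D3(BJ)/def2-SVP, and is set against the gas phase; the barrier is counted from the minimum at the reactant end of the path; up to 0.5 kcal/mol counts as about the same. The calculation finds for this step a barrier of 45.6 kcal/mol in the gas phase. For acetonitrile, the conductor-like model lowers the barrier by 0.2 kcal/mol; SMD lowers it by 0.5 kcal/mol: both count as about the same as in the gas phase. For toluene, the conductor-like model lowers the barrier by 0.1 kcal/mol; SMD lowers it by 0.6 kcal/mol: the first counts as about the same as in the gas phase. Acetonitrile and toluene leave the barrier about where the other does, 0.1 kcal/mol apart, both in the conductor-like model. By charge is meant the IAO charge. The labelled atoms are C1, the carbon bearing the methyl group, N6, the nitrogen bearing the trifluoromethyl group, O8, the oxygen, and C7, the ring carbon bonded to O8 on the left and to N6 on the right; C7-N6 forms and C7-O8 breaks, O8-C1 rises to a double bond and C1-N6 drops to a single bond. At the transition state the labelled atoms bear 0.11 e more charge, signs aside, than at the reactant end of the path. Of every 100 steps computed alike whose labelled atoms bear over 0.10 e more charge, signs aside, at the transition state, acetonitrile in the conductor-like model lowers the barrier in 64, leaves it about the same in 20 and raises it in 16: this step is one of the 20 with about the same barrier; in SMD acetonitrile leaves this step's barrier about the same.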